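I start from the drawing. `CC[N+:5](=[CH2:2])[O-:7].c1coc([C:3]#[CH:4])c1>>CC[N:5]1[CH2:2][C:3](c2ccco2)=[CH:4][O:7]1` Two molecules stand on the left. In the first one, N5 carries an ethyl group and a positive charge. N5 is double-bonded to C2, a methylene end, and single-bonded to O7, which carries a negative charge. In the second one, a triple bond joins C3 and C4. C3 bears the furan ring. C4 bears one hydrogen. Good, that is the left side done.

Now the right side. I see one ring of five atoms: N5, C2, C3, C4 and O7. The ethyl group is still on N5. The furan ring is still on C3. So C2 is joined to the carbon with the furan ring, and O7 to the carbon with the hydrogen. Two bonds form: C2-C3 and O7-C4. C2-N5 drops to a single bond. C3-C4 is drawn triple on the left and double on the right. I write that down and move on.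

The step drawn here, read from left to right, is a 1,3-dipolar cycloaddition of a nitrone to an alkyne.

Two things stay open for me: the place of the transition state on the path, and the order in which the two new bonds come in. I will walk the path from the reactant end and take them as they arrive. I need my terms fixed. Unless something else is named, barriers are counted from the complex of the two partners and given in electronic energy, in the gas phase, at B3LYP-D3(BJ)/def2-SVP. Bond orders are Wiberg bond orders in the IAO basis.

I watch C2-C3 and O7-C4 in the calculation. 25% into the stretch of the path in which the bonds change, the electronic energy at B3LYP-D3(BJ)/def2-SVP in the gas phase stands at 10.4 kcal/mol above the complex of the two partners; C2-C3 is 2.48 Å long (bond order 0.14), O7-C4 is 2.23 Å long (0.17). Where does the transition state lie? 44% of the stretch of the path in which the bonds change lies before the transition state. How high is it? The calculation gives a barrier that comes to 13.2 kcal/mol above the complex of the two partners, in electronic energy at B3LYP-D3(BJ)/def2-SVP in the gas phase. Beside it stands a barrier that comes to 16.3 kcal/mol above the complex of the two partners, in electronic energy at ωB97M-V/def2-TZVP//B3LYP-D3(BJ)/def2-SVP in the gas phase. How far have the bond changes come there? Judged by how far the bond changes have come at the transition state, 31% on average (under 40% early, over 60% late), the transition state is early; the per cent of the stretch says where it lies on the way, which is another measure.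

Now the order. Do C2-C3 and O7-C4 change one after the other, or together? Along the path C2-C3 and O7-C4 change together. The path runs in one stage. At which point of the stretch does each of the two bonds reach the midpoint of its change? C2-C3 has made half of its change by 56% of the stretch of the path in which the bonds change, and O7-C4 has made half of its change by 58% of that stretch.

I go past the transition state. I look at C2-C3 and O7-C4 once more. 96% into the stretch of the path in which the bonds change, the electronic energy at B3LYP-D3(BJ)/def2-SVP in the gas phase stands at 30.5 kcal/mol below the complex of the two partners; C2-C3 is 1.61 Å long (bond order 0.94), O7-C4 is 1.45 Å long (1.00). The path goes on beyond the point at 96% of that stretch: the energy there is still 13.2 kcal/mol above the minimum at the product end of the path. I end with a reaction energy of -43.7 kcal/mol between the minima at the two ends of the path, in electronic energy at B3LYP-D3(BJ)/def2-SVP in the gas phase.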